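The bond to be made in `N#C[C-:2]([N+:4](c1ccccc1)=[CH2:9])[C:5](C(F)(F)F)=[O:7]>>N#C[C:2]1=[C:5](C(F)(F)F)[O:7][CH2:9][N:4]1c1ccccc1` is C9-O7, and the drawing shows none that breaks outright. C2-C5 rises to a double bond, while N4-C9 drops to a single bond and C5-O7 drops to a single bond. The step drawn here, read from left to right, is a ring closure of an acyl azomethine ylide to a 4-oxazoline.

In the reactant, C2 carries the cyano group and a formal negative charge, N4 carries the phenyl group and a formal positive charge, C9 is a methylene end on N4, and C5 carries the trifluoromethyl group. C9 and O7 are the two ends of the chain C9, N4, C2, C5, O7, so the new bond closes a five-membered ring, and the product carries no formal charge. How high is the barrier between these two minima, what reaction energy comes with it, and how far do both numbers differ from one level to the next?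

The saddle point and the minima on both sides were optimised at B3LYP-D3(BJ)/def2-SVP in the gas phase, and each further level named below is a single point on those structures. The level is B3LYP-D3(BJ)/def2-SVP in the gas phase, the energies are given in electronic energy and a barrier is counted from the reactant at its lowest located minimum, unless something else is named. The ring closure faces a barrier of 9.6 kcal/mol above the reactant at its lowest located minimum, in electronic energy at B3LYP-D3(BJ)/def2-SVP in the gas phase. The full step from `C=[N+](c1ccccc1)[C-](C#N)C(=O)C(F)(F)F` to `N#CC1=C(C(F)(F)F)OCN1c1ccccc1` has a reaction energy that comes to -5.3 kcal/mol between the reactant and the product, each at its lowest located minimum, in electronic energy at B3LYP-D3(BJ)/def2-SVP in the gas phase.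

What does B3LYP-D3(BJ)/def2-TZVP give on these structures? The calculation gives a barrier of 9.8 kcal/mol above the reactant at its lowest located minimum, in electronic energy at B3LYP-D3(BJ)/def2-TZVP//B3LYP-D3(BJ)/def2-SVP in the gas phase. For the full step there is a reaction energy that comes to -3.3 kcal/mol between the reactant and the product, each at its lowest located minimum, in electronic energy at B3LYP-D3(BJ)/def2-TZVP//B3LYP-D3(BJ)/def2-SVP in the gas phase. In electronic energy in the gas phase, the change from B3LYP-D3(BJ)/def2-SVP to B3LYP-D3(BJ)/def2-TZVP//B3LYP-D3(BJ)/def2-SVP moves the barrier, counted from the reactant at its lowest located minimum, by 0.2 kcal/mol: the two values count as about the same.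

The next pair of levels, M06-2X/6-31G(d) and M06-2X/6-311+G(d,p), uses one functional with two basis sets. The opening member of the pair gives a barrier of 10.0 kcal/mol above the reactant at its lowest located minimum, in electronic energy at M06-2X/6-31G(d)//B3LYP-D3(BJ)/def2-SVP in the gas phase. Its full step has a reaction energy that comes to -9.5 kcal/mol between the reactant and the product, each at its lowest located minimum, in electronic energy at M06-2X/6-31G(d)//B3LYP-D3(BJ)/def2-SVP in the gas phase. In electronic energy in the gas phase, the change from B3LYP-D3(BJ)/def2-SVP to M06-2X/6-31G(d)//B3LYP-D3(BJ)/def2-SVP moves the barrier, counted from the reactant at its lowest located minimum, by 0.4 kcal/mol: the two values count as about the same. The second member gives a barrier of 10.8 kcal/mol above the reactant at its lowest located minimum, in electronic energy at M06-2X/6-311+G(d,p)//B3LYP-D3(BJ)/def2-SVP in the gas phase. Its full step has a reaction energy that comes to -6.9 kcal/mol between the reactant and the product, each at its lowest located minimum, in electronic energy at M06-2X/6-311+G(d,p)//B3LYP-D3(BJ)/def2-SVP in the gas phase. In electronic energy in the gas phase, the change from B3LYP-D3(BJ)/def2-SVP to M06-2X/6-311+G(d,p)//B3LYP-D3(BJ)/def2-SVP raises the barrier, counted from the reactant at its lowest located minimum, by 1.2 kcal/mol.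

The remaining level is ωB97X-D/6-311+G(d,p), which brings in another functional. The ring closure there shows a barrier of 9.1 kcal/mol above the reactant at its lowest located minimum, in electronic energy at ωB97X-D/6-311+G(d,p)//B3LYP-D3(BJ)/def2-SVP in the gas phase. The step as a whole shows a reaction energy that comes to -6.6 kcal/mol between the reactant and the product, each at its lowest located minimum, in electronic energy at ωB97X-D/6-311+G(d,p)//B3LYP-D3(BJ)/def2-SVP in the gas phase. In electronic energy in the gas phase, the change from B3LYP-D3(BJ)/def2-SVP to ωB97X-D/6-311+G(d,p)//B3LYP-D3(BJ)/def2-SVP moves the barrier, counted from the reactant at its lowest located minimum, by 0.5 kcal/mol: the two values count as about the same.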